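The forecaster could see the two drawn structures, the list of bonds that change, and the level and medium of the calculation; it could see no energy, no distance and no bond order. The reactant `CN[c:3]1o[n:7][c:9](C)[cH:2]1` is a five-membered ring of three carbons, one oxygen and one nitrogen. C3 carries the methylamino group and is bonded to the ring oxygen and to C2. N7 is bonded to the same oxygen and to C9, which carries a methyl group. In the product `CN[C:3]12O[N:7]1[C:9](C)=[CH:2]2` the bond C3-N7 forms across the ring, and no bond of the ring breaks. The drawing then shows two fused small rings. One has three atoms: C3, the oxygen and N7. The other has four atoms: C3, C2, C9 and N7. The one remaining double bond is drawn between C9 and C2.

The forecaster reasoned that the closure would destroy the delocalization of the five-membered ring. It reasoned that two small rings would have to be made at once. The forecaster pictured N7 as a pyramidal bridgehead shared by both rings, and it pictured C3 going from trigonal to tetrahedral. In the forecaster's view the methylamino group would push electron density onto C3, which should work against the approach of the lone pair on N7. From these costs the forecaster expected a barrier beyond ordinary thermal reach. The forecaster thought the product would lie above the reactant in energy, so it expected a late transition state. The new bond should then already be closed toward its product length at the saddle point, with the puckering and pyramidalization expected to be largely done.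

The calculation starts with the course of the path: the path runs in one stage. For the electronic quantities, the charges are IAO charges and the bond orders are of Wiberg's kind, in the IAO basis, at B3LYP-D3(BJ)/def2-SVP. At the saddle point the calculation gives a C3-N7 distance of 1.78 Å at the transition state and a C3-N7 bond order of 0.46. The same contact ends as a C3-N7 distance of 1.48 Å at the product end of the path. On the progress of the closure, C3-N7 has covered 48% of the way to its product bond order at the transition state. Around the four-membered ring the calculation gives a C3-C2 bond order of 0.96, a C9-C2 bond order of 1.72 and a C9-N7 bond order of 1.09. For the two atoms that join, the calculation starts from C3 with a charge of 0.31 e at the reactant end of the path and N7 with a charge of -0.18 e. At the top of the path it finds C3 with a charge of 0.45 e at the transition state and N7 with a charge of -0.32 e.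

The energies need a convention: the level is ωB97M-V/def2-TZVP//B3LYP-D3(BJ)/def2-SVP in the gas phase and the energies are given in electronic energy, unless something else is named; a barrier is counted from the minimum at the reactant end of the path. The calculation gives a barrier of 74.7 kcal/mol in electronic energy above the minimum at the reactant end of the path at ωB97M-V/def2-TZVP//B3LYP-D3(BJ)/def2-SVP in the gas phase. For the whole step it gives a reaction energy of 66.5 kcal/mol in electronic energy between the minima at the two ends of the path at ωB97M-V/def2-TZVP//B3LYP-D3(BJ)/def2-SVP in the gas phase.

The verdicts go item by item. On the height of the barrier: the blind forecast of 58.0 kcal/mol for the barrier in electronic energy above the minimum at the reactant end of the path at ωB97M-V/def2-TZVP//B3LYP-D3(BJ)/def2-SVP in the gas phase came out 16.7 kcal/mol too low. On the position of the transition state: the blind forecast that the transition state would be late does not hold: this is a central transition state. On the length of the forming bond: the blind forecast of 1.80 Å for C3-N7 at the transition state came out 0.02 Å too long, which counts as a hit.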